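In `FC(F)(F)[C:8]([CH:2]=[CH2:3])=[CH2:7].Clc1ccccc1[CH:6]=[O:4]>>FC(F)(F)[C:8]1=[CH:2][CH2:3][C@@H:6](c2ccccc2Cl)[O:4][CH2:7]1`, the trifluoromethyl group stands on C8, which is bonded to the methylene end C7 and to C2, and C2 carries the other methylene end, C3. The carbonyl carbon C6 bears a benzene ring with a chlorine at the ortho position. As drawn, from left to right, this step is a hetero-Diels-Alder reaction of a diene with a heterodienophile. Two bonds form, C3-C6 and C7-O4, and they close a ring of six atoms in the product. C6-O4, C3-C2 and C8-C7 each drop to a single bond, and C2-C8 rises to a double bond.

The forecaster reasoned that a carbonyl would be a poor dienophile in an uncatalysed reaction and that the trifluoromethyl group would make the diene a weaker donor. The forecaster judged the pairing mismatched, and it expected a barrier above that of a simple all-carbon analogue. The forecaster thought that conjugation with the ring should deactivate the aldehyde somewhat and that the ortho chlorine should help C6 accept the new bond. The forecaster reasoned that two pi bonds would give way to two sigma bonds and that the strong carbon-oxygen sigma bond would compensate for the lost carbonyl pi bond. Closing the six-membered ring was expected to release energy.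

Here the level is ωB97M-V/def2-TZVP//B3LYP-D3(BJ)/def2-SVP in the gas phase, energies are told in electronic energy and a barrier is measured from the separated molecules, save where something else is named. At the endo saddle point the reacting atoms form a ring of six atoms. For this structure the calculation gives a barrier of 20.9 kcal/mol in electronic energy above the separated molecules at ωB97M-V/def2-TZVP//B3LYP-D3(BJ)/def2-SVP in the gas phase. The blind forecast of 24.0 kcal/mol for the barrier in electronic energy above the separated molecules at ωB97M-V/def2-TZVP//B3LYP-D3(BJ)/def2-SVP in the gas phase proved 3.1 kcal/mol too high.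

Now the kind of energy. Zero-point energy is the vibrational energy that a molecule keeps even at absolute zero. With that term included, the same saddle point shows a barrier of 22.7 kcal/mol in electronic energy with zero-point energy above the separated molecules at ωB97M-V/def2-TZVP//B3LYP-D3(BJ)/def2-SVP in the gas phase. Enthalpy brings a barrier of 21.9 kcal/mol in enthalpy above the separated molecules at ωB97M-V/def2-TZVP//B3LYP-D3(BJ)/def2-SVP in the gas phase. Free energy brings a barrier of 36.3 kcal/mol in free energy (harmonic, 1 atm) above the separated molecules at ωB97M-V/def2-TZVP//B3LYP-D3(BJ)/def2-SVP in the gas phase. The treatment of the low modes yields a barrier of 37.5 kcal/mol in free energy (low modes after Grimme, 1 atm) above the separated molecules at ωB97M-V/def2-TZVP//B3LYP-D3(BJ)/def2-SVP in the gas phase. The standard state enters with a barrier of 34.4 kcal/mol in free energy (harmonic, 1 M) above the separated molecules at ωB97M-V/def2-TZVP//B3LYP-D3(BJ)/def2-SVP in the gas phase and a barrier of 35.6 kcal/mol in free energy (low modes after Grimme, 1 M) above the separated molecules at ωB97M-V/def2-TZVP//B3LYP-D3(BJ)/def2-SVP in the gas phase.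

How far does the level of theory move the number? On the geometries optimised at B3LYP-D3(BJ)/def2-SVP, the saddle point's and those of the minima on both sides, the barrier in electronic energy above the separated molecules in the gas phase comes to 14.9 kcal/mol at B3LYP-D3(BJ)/def2-SVP, 25.4 kcal/mol at B3LYP/6-31G(d), 16.3 kcal/mol at PBE0-D3(BJ)/def2-TZVP, 18.5 kcal/mol at ωB97X-D/def2-SVP and 20.9 kcal/mol at ωB97M-V/def2-TZVP. Step by step, in electronic energy in the gas phase, the change from B3LYP-D3(BJ)/def2-SVP to ωB97X-D/def2-SVP//B3LYP-D3(BJ)/def2-SVP raises the barrier, counted from the separated molecules, by 3.6 kcal/mol. Likewise, in electronic energy in the gas phase, the change from B3LYP-D3(BJ)/def2-SVP to PBE0-D3(BJ)/def2-TZVP//B3LYP-D3(BJ)/def2-SVP raises the barrier, counted from the separated molecules, by 1.4 kcal/mol. In the same way, in electronic energy in the gas phase, the change from B3LYP-D3(BJ)/def2-SVP to B3LYP/6-31G(d)//B3LYP-D3(BJ)/def2-SVP raises the barrier, counted from the separated molecules, by 10.5 kcal/mol.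

The path closes on a reaction energy of -18.4 kcal/mol in electronic energy between the minima at the two ends of the path at ωB97M-V/def2-TZVP//B3LYP-D3(BJ)/def2-SVP in the gas phase. The step also has a reaction energy of -15.6 kcal/mol in electronic energy between the minima at the two ends of the path at B3LYP-D3(BJ)/def2-SVP in the gas phase. The calculation adds a reaction energy of -29.0 kcal/mol in electronic energy between the separate, relaxed molecules of the two sides at ωB97M-V/def2-TZVP//B3LYP-D3(BJ)/def2-SVP in the gas phase. The blind forecast of -18.0 kcal/mol for the reaction energy in electronic energy between the separate, relaxed molecules of the two sides at ωB97M-V/def2-TZVP//B3LYP-D3(BJ)/def2-SVP in the gas phase proved 11.0 kcal/mol too high.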